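The drawing shows what sits on the reacting carbons: `C#[C:8][C:6](N)(C(=C)N)[C-:9]=[NH2+:5]>>C#[C:8]/[C:9]([NH2:5])=[C:6](\N)C(=C)N`. The steps classed with this one are steps that start from one molecule, taken from a public data set and computed anew; they share one pattern of bonds with it: a carbon-carbon bond forms, a carbon-carbon bond breaks, a carbon-carbon single bond becomes a double bond and a carbon-nitrogen double bond becomes a single bond. Membership goes by the changing bonds and by which of them share an atom, not by what else the molecule bears; the largest member has 10 non-hydrogen atoms.

In the reactant, C6 is a saturated carbon with four groups on it: an amino group, an aminovinyl group, the ethynyl group, attached through C8, and the carbon C9. C9 has two neighbours, C6 and N5, bears no hydrogen and is drawn with a formal negative charge. N5 carries two hydrogens and a formal positive charge, and it is joined to C9 by a double bond. The molecule is neutral overall and is an open chain, with no ring as drawn. In this step the ethynyl group passes from C6 to its neighbour C9: the C9-C8 bond forms and the C6-C8 bond breaks. At the saddle point C6, C8 and C9 make a three-membered ring, with N5 outside it. C9-N5 drops to a single bond and C9-C6 rises to a double bond. In the product, C9 bears the ethynyl group and a neutral amino group, C6 bears its amino group and the aminovinyl group, and the new double bond joins the two carbons; both formal charges are gone.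

Counted from the minimum at the reactant end of the path: electronic energies, gas phase, geometries from B3LYP-D3(BJ)/def2-SVP throughout. This step's barrier is 32.1 kcal/mol at M06-2X/def2-TZVP and 35.0 kcal/mol at ωB97M-V/def2-TZVP: it moves by +2.9 kcal/mol. The class's own record, 137 steps computed alike: a median move of +2.1 kcal/mol, eight of ten from +1.2 kcal/mol to +2.8 kcal/mol: this step lies over the upper end of that span. The barrier at ωB97M-V/def2-TZVP of a next step computed alike is estimated by its barrier at M06-2X/def2-TZVP with the class's median added, give or take 0.9 kcal/mol: of the steps counted, eight of ten or more bear that out. For this step the sum of 32.1 kcal/mol and the median is 34.2 kcal/mol; the barrier at ωB97M-V/def2-TZVP is 35.0 kcal/mol, 0.8 kcal/mol away, within the allowance; without the median the distance is 2.9 kcal/mol; that allowance is the span's longer side from the median: a step can lie beyond the end nearer the median and within the allowance. This step belongs to the 137 steps counted.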